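Look first at what sits on the reacting atoms. In `Cl[C:5]#[N+:1][N-:4]c1ccccc1` you find a chlorine on C5 and a phenyl group on N4, with N1 between them; N1 carries the formal plus charge and N4 the formal minus. In `CC[C:2]#[CH:8]` an ethyl group sits on C2 and a hydrogen on C8, and C2-C8 is drawn as a triple bond. Each molecule offers two different ends. How can they meet? There are two ways, and each product holds a pyrazole ring of five atoms.

In one, drawn as `Cl[C:5]#[N+:1][N-:4]c1ccccc1.CC[C:2]#[CH:8]>>CC[c:2]1[n:4](-c2ccccc2)[n:1][c:5](Cl)[cH:8]1`, C5-C8 and N4-C2 form. The ethyl-bearing carbon lands on nitrogen, and you get `CCc1cc(Cl)nn1-c1ccccc1`: this is the substituted carbon at nitrogen path. In the other, drawn as `Cl[C:5]#[N+:1][N-:4]c1ccccc1.CC[C:2]#[CH:8]>>CC[c:2]1[c:5](Cl)[n:1][n:4](-c2ccccc2)[cH:8]1`, C5-C2 and N4-C8 form. The ethyl-bearing carbon lands on the chlorine-bearing carbon, and you get `CCc1cn(-c2ccccc2)nc1Cl`: this is the substituted carbon at carbon path.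

What would you expect from the structures alone? The forecaster reasoned that C5 would carry the larger coefficient in the accepting orbital of the nitrile imine. It reasoned that C8 would carry the larger coefficient in the donating orbital of the alkyne because the ethyl group would push density away from itself. The forecaster argued that large should pair with large, which would join C5 to C8. The forecaster thought that the carbon-carbon bond would form ahead of the carbon-nitrogen bond. It reasoned that the ethyl group should then sit at the end forming later, on the carbon meeting the phenyl-bearing nitrogen. The forecaster expected that the substituted carbon at nitrogen path would have the lower barrier. The forecaster reasoned that the ethyl group would be a weak perturbation, and it expected a clear gap between the barriers.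

Energies are given in electronic energy at ωB97M-V/def2-TZVP//B3LYP-D3(BJ)/def2-SVP in the gas phase and a barrier is counted from the separated molecules, unless something else is named. On the order of the two barriers, the blind forecast that the substituted carbon at nitrogen path would have the lower barrier holds: the barrier in electronic energy above the separated molecules at ωB97M-V/def2-TZVP//B3LYP-D3(BJ)/def2-SVP in the gas phase on the substituted carbon at nitrogen path, 4.8 kcal/mol, is lower than that on the substituted carbon at carbon path, 5.9 kcal/mol. The blind forecast of 2.5 kcal/mol for the gap by which the substituted carbon at nitrogen path would lie below the other, both barriers taken in electronic energy above the separated molecules at ωB97M-V/def2-TZVP//B3LYP-D3(BJ)/def2-SVP in the gas phase, came out 1.4 kcal/mol too large, which counts as a hit. In the calculation, the barrier in electronic energy above the separated molecules at ωB97M-V/def2-TZVP//B3LYP-D3(BJ)/def2-SVP in the gas phase of the substituted carbon at carbon path lies 1.1 kcal/mol above that of the substituted carbon at nitrogen path. The substituted carbon at nitrogen path is favoured over the substituted carbon at carbon path, of the paths computed.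

What do the two saddle points look like? Each has the reacting atoms in a ring of five: C5, N1 and N4 with the two alkyne carbons. Take the pairing of C5 with C8, where the optimised structure has 2.35 Å for C5-C8 and 2.64 Å for N4-C2 at the transition state of the substituted carbon at nitrogen path. Now turn to the pairing of C5 with C2, where the saddle point shows 2.37 Å for C5-C2 and 2.51 Å for N4-C8 at the transition state of the substituted carbon at carbon path.

How far have these forming bonds come, then? Bond orders are Wiberg bond orders in the IAO basis, at B3LYP-D3(BJ)/def2-SVP. The mean share of their change in bond order that the two forming bonds have made at the transition state of the substituted carbon at nitrogen path, 12%, and that at the transition state of the substituted carbon at carbon path, 14%, are about the same. The transition state is early in both paths.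

And how evenly do the two bonds of each pair form? The synchronicity at the transition state of the substituted carbon at nitrogen path, 0.79, is smaller than that at the transition state of the substituted carbon at carbon path, 0.89. C5-C2 and N4-C8 are about equally far along at the transition state of the substituted carbon at carbon path.

What about the products? The reaction energy in electronic energy between the separate, relaxed molecules of the two sides at ωB97M-V/def2-TZVP//B3LYP-D3(BJ)/def2-SVP in the gas phase on the substituted carbon at nitrogen path, -115.9 kcal/mol, and that on the substituted carbon at carbon path, -116.1 kcal/mol, are about the same.

Does the gap hang on the level? The barrier in electronic energy above the separated molecules at B3LYP-D3(BJ)/def2-SVP in the gas phase on the substituted carbon at carbon path, 1.9 kcal/mol, is higher than that on the substituted carbon at nitrogen path, 0.8 kcal/mol.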